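`C/[C:3](C1OCCO1)=[S+:7]\[O-:5].N#CC[C:4]#[CH:6]`

Good morning, everyone. Take the ring of five atoms in which the bonds change: C3, S7 and O5 from one molecule, C4 and C6 from the other. Here is the reaction as drawn, and keep your eye on the numbered atoms: `C/[C:3](C1OCCO1)=[S+:7]\[O-:5].N#CC[C:4]#[CH:6]>>C[C@:3]1(C2OCCO2)[S:7][O:5][C:4](CC#N)=[CH:6]1`. The step drawn here, read from left to right, is a 1,3-dipolar cycloaddition of a sulfine (a thiocarbonyl oxide) to an alkyne. This sulfine has two forms, and this step starts from the one with the larger group on carbon across from the oxygen; its barrier and reaction energy count from that form alone.

Now read the partners off the drawing. In the sulfine `C/[C:3](C1OCCO1)=[S+:7]\[O-:5]`, C3 carries a methyl group and a five-membered ring with two oxygen atoms, and it is double-bonded to S7. S7 has a positive formal charge, O5 has a negative one, and S7 and O5 are joined. In the alkyne `N#CC[C:4]#[CH:6]`, C4 bears the cyanomethyl group and C6 bears hydrogen. Now go to the product `C[C@:3]1(C2OCCO2)[S:7][O:5][C:4](CC#N)=[CH:6]1`. Two bonds form: C3-C6 and O5-C4. C3-S7 drops to a single bond, and C6-C4 drops to a double bond. C3 ends up with four different neighbours, and the formal charges are gone. You now have a new five-membered ring, made of C3, S7, O5, C4 and C6, while the cyano group and the ring with two oxygen atoms stay as they were.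

You have the map of the bonds, and the calculation supplies the path. Two conventions go with it. What follows is electronic energy at B3LYP-D3(BJ)/def2-SVP in the gas phase, with each barrier counted from the complex of the two partners, wherever nothing else is named. One more note: by bond order is meant the Wiberg bond order in the IAO basis, by charge the IAO charge.

Fix your eyes on C3-C6 and O5-C4. In the calculation, the point at 1% of the stretch of the path in which the bonds change has an electronic energy at B3LYP-D3(BJ)/def2-SVP in the gas phase of 11.5 kcal/mol above the complex of the two partners, with 2.59 Å for C3-C6 (bond order 0.06), 2.58 Å for O5-C4 (0.05).

Where does the transition state lie? The transition state is reached at 37% of the stretch of the path in which the bonds change. And how far have the two forming bonds come at that point? Early or late is judged here by the bond orders: on average the two forming bonds have come 31% of their way at the transition state (early under 40%, late over 60%), which makes it early; the place on the way, in per cent of the stretch, is a second measure. How high is the pass? The calculation arrives at a barrier that comes to 20.2 kcal/mol above the complex of the two partners, in electronic energy at B3LYP-D3(BJ)/def2-SVP in the gas phase. Recomputing on the same geometry gives a barrier that comes to 27.4 kcal/mol above the complex of the two partners, in electronic energy at ωB97M-V/def2-TZVP//B3LYP-D3(BJ)/def2-SVP in the gas phase. The path has a single stage.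

Now return to C3-C6 and O5-C4, the pair that closes the ring: the point at 51% of the stretch of the path in which the bonds change has an electronic energy at B3LYP-D3(BJ)/def2-SVP in the gas phase of 16.7 kcal/mol above the complex of the two partners, with 1.99 Å for C3-C6 (bond order 0.59), 2.07 Å for O5-C4 (0.45). The path goes on beyond the point at 51% of that stretch: the energy there is still 75.6 kcal/mol above the minimum at the product end of the path. The step has a -58.9 kcal/mol reaction energy between the minima at the two ends of the path, in electronic energy at B3LYP-D3(BJ)/def2-SVP in the gas phase. Oxidised sulfur needs a larger basis than def2-SVP. This step's reaction energy is better taken from ωB97M-V/def2-TZVP, which on the same geometries gives -50.8 kcal/mol.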